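`[RhH:4]<-1(<-[P](C(C)(C)C)(C(C)(C)C)C(C)(C)C)(<-[C-:5]#[O+])(<-[CH:3]([C@@]2(C[C@@H](O)[C@@]3(C)C4[C@](CC[C@H]3C)([C@@H](C)[C@@H]2O)CC(=O)C=4)C)=[CH2:1]1)<-[C-]#[O+]`

The carbon skeleton with its two hydroxyl groups and its enone ring passes through this step untouched, and C5 stays on Rh4 on both sides: `[RhH:4]<-1(<-[P](C(C)(C)C)(C(C)(C)C)C(C)(C)C)(<-[C-:5]#[O+])(<-[CH:3]([C@@]2(C[C@@H](O)[C@@]3(C)C4[C@](CC[C@H]3C)([C@@H](C)[C@@H]2O)CC(=O)C=4)C)=[CH2:1]1)<-[C-]#[O+]>>[Rh:4](<-[P](C(C)(C)C)(C(C)(C)C)C(C)(C)C)([C@@H:3]([CH3:1])[C@@]1(C)[C@@H](O)[C@H](C)[C@]23C(=CC(=O)C3)[C@@]([C@H](O)C1)(C)[C@@H](CC2)C)(<-[C-:5]#[O+])<-[C-]#[O+]`. The step is an insertion of an alkene into a rhodium-hydrogen bond that gives the branched alkyl. Looking at the metal, the ligands on Rh4 at the start include tri-tert-butylphosphine and two carbon monoxide ligands; H4 also sits on Rh4, and C1 and C3 hold on side-on as one alkene. The source of the energies and coordinates is a neural network potential named OrbMol v2. Now for the atoms that move: in the drawing C1-H4 forms while Rh4-H4 and Rh4-C1 break. C3 stays on the metal and finishes as the alkyl carbon, while C1 and H4 end up in a new methyl group on C3.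

The drawing leaves several matters open. How does the alkene lie against H4 before anything moves? How many arrangements of the ligands enter the calculation? How far has H4 travelled from Rh4 towards C1 at the top? Does the energy count the vibration of the moving hydrogen?

At the start the alkene lies across the line from Rh4 to H4, so its turn is part of the climb. One arrangement of the ligands was computed. Follow the hydrogen first. Rh4-H4 goes from 1.54 Å at the outset to 1.61 Å at the top, while C1-H4 moves from 1.54 Å at the top to 1.09 Å at the finish. The angle Rh4-H4-C1 is 90° at the top. Then come the carbons on the metal. Rh4-C1 is 2.22 Å at the top, and Rh4-C3 is 2.16 Å at the top. The old alkene bond and a spectator carbonyl complete the picture. C3-C1 measures 1.44 Å at the top, against 1.39 Å at the outset and 1.54 Å at the finish, and Rh4-C5 goes from 1.92 Å at the outset to 1.93 Å at the top.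

OrbMol v2 was fitted to ωB97M-V/def2-TZVPD, and a small network taught at that level on like steps corrected its electronic energies. The energies can now be read. Counting starts at the first minimum, in gas-phase electronic energy. The step carries a 21.2 kcal/mol barrier. The path began from a single initial conformer. The second minimum sits 6.7 kcal/mol above the first. Zero-point energy is missing from the electronic energies, and a hydrogen moves in this step. This is one step of the cycle, from a complex taken as already formed.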